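`O=[C:3]1[CH2:7][C@:6](C2CCCC2)(C(F)(F)F)[O:2]1`

On the ring carbon C6 sit a cyclopentyl group and a trifluoromethyl group. Next to C6 stands the methylene C7, which links to the carbonyl carbon C3. The ring oxygen O2 joins C3 back to C6. The lactone ring has four atoms. The reaction as drawn is `O=[C:3]1[CH2:7][C@:6](C2CCCC2)(C(F)(F)F)[O:2]1>>O=[C:3]=[O:2].FC(F)(F)[C:6](C1CCCC1)=[CH2:7]`. The step drawn here, read from left to right, is a loss of carbon dioxide from a beta-lactone ([2+2] cycloreversion to an alkene). Reading the drawing, C6-O2 and C7-C3 break. C7-C6 rises to a double bond, and O2-C3 rises to a double bond. Carbon dioxide leaves with C3 and O2, and the cyclopentyl and trifluoromethyl groups stay on C6 in the alkene.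

The forecaster reasoned that the cyclopentyl group would help C6 bear positive charge as C6-O2 stretches. It expected that help to lower the barrier. The forecaster reasoned that the trifluoromethyl group would work against that positive charge. The forecaster judged that the two effects would roughly offset. It expected a barrier close to that of a typical dialkyl-substituted lactone. The forecaster reasoned that opening the ring and forming carbon dioxide and the new double bonds should carry the step downhill. It expected the trifluoromethyl group on the new alkene to temper that gain.

Now the energies. Barriers are counted from the reactant at its lowest located minimum; unless something else is named they are given in electronic energy, in the gas phase, at ωB97M-V/def2-TZVP//B3LYP-D3(BJ)/def2-SVP. This lactone has to pass a 44.6 kcal/mol barrier in electronic energy above the reactant at its lowest located minimum at ωB97M-V/def2-TZVP//B3LYP-D3(BJ)/def2-SVP in the gas phase. The blind forecast of 41.0 kcal/mol for the barrier in electronic energy above the reactant at its lowest located minimum at ωB97M-V/def2-TZVP//B3LYP-D3(BJ)/def2-SVP in the gas phase came out 3.6 kcal/mol too low.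

A synthetic chemist rarely stops at the bare electronic figure, so the other kinds of energy come next. Next in line stands a 42.1 kcal/mol barrier in electronic energy with zero-point energy above the reactant at its lowest located minimum at ωB97M-V/def2-TZVP//B3LYP-D3(BJ)/def2-SVP in the gas phase. Then comes a 42.5 kcal/mol barrier in enthalpy above the reactant at its lowest located minimum at ωB97M-V/def2-TZVP//B3LYP-D3(BJ)/def2-SVP in the gas phase. The barrier that governs the rate of a step is the difference between the transition state and the reactant once temperature is counted in. The harmonic treatment leads to a 41.1 kcal/mol barrier in free energy (harmonic, 1 atm) above the reactant at its lowest located minimum at ωB97M-V/def2-TZVP//B3LYP-D3(BJ)/def2-SVP in the gas phase. Handling the low modes differently gives a 41.5 kcal/mol barrier in free energy (low modes after Grimme, 1 atm) above the reactant at its lowest located minimum at ωB97M-V/def2-TZVP//B3LYP-D3(BJ)/def2-SVP in the gas phase. On the other standard state, the harmonic route gives a 41.1 kcal/mol barrier in free energy (harmonic, 1 M) above the reactant at its lowest located minimum at ωB97M-V/def2-TZVP//B3LYP-D3(BJ)/def2-SVP in the gas phase. The Grimme route there gives a 41.5 kcal/mol barrier in free energy (low modes after Grimme, 1 M) above the reactant at its lowest located minimum at ωB97M-V/def2-TZVP//B3LYP-D3(BJ)/def2-SVP in the gas phase.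

The path has its own starting point, and from there the count comes to a 44.6 kcal/mol barrier in electronic energy above the minimum at the reactant end of the path at ωB97M-V/def2-TZVP//B3LYP-D3(BJ)/def2-SVP in the gas phase.

Last comes where the step leads. The path shows a -12.3 kcal/mol reaction energy in electronic energy between the minima at the two ends of the path at B3LYP-D3(BJ)/def2-SVP in the gas phase. The step has a -9.8 kcal/mol reaction energy in electronic energy between the minima at the two ends of the path at ωB97M-V/def2-TZVP//B3LYP-D3(BJ)/def2-SVP in the gas phase. The products show a -7.4 kcal/mol reaction energy in electronic energy between the separate, relaxed molecules of the two sides at ωB97M-V/def2-TZVP//B3LYP-D3(BJ)/def2-SVP in the gas phase. The blind forecast of -12.0 kcal/mol for the reaction energy in electronic energy between the separate, relaxed molecules of the two sides at ωB97M-V/def2-TZVP//B3LYP-D3(BJ)/def2-SVP in the gas phase came out 4.6 kcal/mol too low.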